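Question: how does `C[C:9]1([O:8][C:6](=O)O)C[O:5]1` rearrange to `CC(=O)COC(=O)O`, in what way do its bonds change along the path, and how high is the barrier?

Start with the drawn structures. The reactant holds a ring of three atoms made of the oxygen O5, a methylene carbon and C9. Besides its two ring bonds, C9 bears a methyl group and the oxygen O8. O8 is joined to C6, and C6 carries in addition a doubly bonded oxygen and a hydroxyl group. In the product O5 is still attached to the methylene carbon, yet it is now bonded to C6, and C9 has become a ketone carbon with O8 as its oxygen. The labelled reaction is `C[C:9]1([O:8][C:6](=O)O)C[O:5]1>>C[C:9](C[O:5][C:6](=O)O)=[O:8]`. Read off these drawings, C6-O5 forms. C6-O8 breaks. C9-O5 breaks, which opens the small ring. C9-O8 rises to a double bond. At the transition state the reacting atoms form a ring of four atoms.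

What would one anticipate from the structures alone? The forecaster reasoned that O5 would attack C6 with a lone pair and would take on partial positive charge. It thought that the ring bond from C9 to this oxygen was the weakest bond present, so it expected C9-O5 to give way before C6-O8. The forecaster pictured a cation-like C9 supported by the lone pairs of O8, and it expected O8 to release C6 only afterwards. The forecaster concluded that a path over one transition state would run in two stages. The barrier should be large, the forecaster argued, since the ring oxygen would be a poor nucleophile toward such a carbon and a ring of four reacting atoms would be needed; it expected the opening of the small ring and the new ketone to take something off. The forecaster judged that the transition state would be central, with the ring bond stretched, the new bond partly made and the acyl departure still to come.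

Now the calculation, followed from the reactant end. Two conventions apply throughout: barriers are counted from the minimum at the reactant end of the path; unless something else is named they are given in electronic energy, in the gas phase, at B3LYP-D3(BJ)/def2-SVP, and charges are IAO charges and bond orders are Wiberg bond orders in the IAO basis. Look at the three single bonds around O5, C6 and C9 near the start of the stretch: at 2% of the stretch of the path in which the bonds change the electronic energy at B3LYP-D3(BJ)/def2-SVP in the gas phase is 9.4 kcal/mol above the minimum at the reactant end of the path, with C6-O5 at 2.35 Å (bond order 0.03), C6-O8 at 1.37 Å (0.95), C9-O5 at 1.43 Å (0.92). The next thing to locate is the top of the path, and the transition state lies at 45% of the stretch of the path in which the bonds change. The top of this path corresponds to a barrier of 40.1 kcal/mol in electronic energy above the minimum at the reactant end of the path at B3LYP-D3(BJ)/def2-SVP in the gas phase. A second level on the same geometry yields a barrier of 42.1 kcal/mol in electronic energy above the minimum at the reactant end of the path at ωB97M-V/def2-TZVP//B3LYP-D3(BJ)/def2-SVP in the gas phase. Concerning the height, the blind forecast of 33.0 kcal/mol for the barrier in electronic energy above the minimum at the reactant end of the path at B3LYP-D3(BJ)/def2-SVP in the gas phase came out 7.1 kcal/mol too low. The blind forecast that the transition state would be central holds: judged by how far the bond changes have come, the transition state is central.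

Beyond the top, look at the same three bonds on the product side: at 76% of the stretch of the path in which the bonds change the electronic energy at B3LYP-D3(BJ)/def2-SVP in the gas phase is 16.3 kcal/mol above the minimum at the reactant end of the path, with C6-O5 at 1.54 Å (bond order 0.80), C6-O8 at 1.84 Å (0.28), C9-O5 at 2.17 Å (0.05). How do the two bonds at C6 relate to each other? The computed path shows that along the path C6-O8 and C6-O5 change together. Turning to the sequence of ring opening and acyl release: the blind forecast that C9-O5 would change before C6-O8 along the path has the numbers leaning in its favour: beyond the top they put C9-O5 ahead, though not by enough on every measure for a firm call. On the profile as a whole, the forecast that the path would run in two stages does not hold: the path has a single stage.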